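Two drawings to keep in front of me: `C[CH:11]=[C:12]=O.C=[C:4]=[C:6]=O>>C=[C:4]1[C:6](=O)[C:12](=O)[CH:11]1C` is the first reaction and `[O-:10][NH+:5]=[CH2:13].[H]/N=[CH:8]/C>>[H]/N=[C:8](/C)[CH2:13][NH:5][OH:10]` is the second reaction. Between the ring closure of methylketene with propadienone and the addition of a nitrone to an imine with a hydrogen moving over to oxygen, how do the two barriers stand against each other in electronic energy, and how in free energy once every correction is in?

Start with the first reaction, atom by atom. Methylketene is `C[CH:11]=[C:12]=O`: C11 carries a methyl group and one hydrogen, it is double-bonded to C12, and C12 is double-bonded to oxygen. Propadienone is `C=[C:4]=[C:6]=O`: a methylene end double-bonded to C4, C4 double-bonded to C6, and C6 double-bonded to oxygen. Each is a chain of cumulated double bonds ending in a carbonyl oxygen.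

Two bonds form: C11-C4 and C12-C6. Note the pairing: the carbon with the methyl group joins the carbon next to the methylene end, and the carbonyl carbon of methylketene joins the carbonyl carbon of propadienone. C11-C12 drops to a single bond, and C6-C4 drops to a single bond. The product is `C=[C:4]1[C:6](=O)[C:12](=O)[CH:11]1C`. C4, C6, C12 and C11 make up a ring of four atoms there. Two carbonyl groups sit side by side on the ring at C6 and C12, the methylene end stays double-bonded to C4 and now hangs off the ring, and C11 keeps its methyl group and its hydrogen. What is new at the end is the ring itself; the two cumulated chains are gone. At the transition state the reacting atoms form a ring of four atoms. The hydrogens of this reaction all sit on the methyl group, on C11 and on the methylene end, and each stays on its carbon.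

Now the second reaction. The nitrone is `[O-:10][NH+:5]=[CH2:13]`: C13 is a methylene carbon double-bonded to N5, N5 bears a hydrogen and a formal positive charge, and O10 on N5 bears a formal negative charge. The imine is `[H]/N=[CH:8]/C`: C8 carries a methyl group and H8, and it is double-bonded to a nitrogen that has a hydrogen of its own. Two bonds form here too: C13-C8 and O10-H8. One bond breaks: C8-H8. C13-N5 drops to a single bond. N5-O10 is drawn single on both sides. The product is `[H]/N=[C:8](/C)[CH2:13][NH:5][OH:10]`. Read along it: the imine unit is still there, with C8 now bearing C13 where H8 stood; C13 is a methylene group between C8 and N5; N5 still has its hydrogen; and O10 now carries the former H8 as a hydroxyl group. The formal charges of the nitrone are gone, and the chain ends in a hydroxylamine unit. At the transition state the reacting atoms, C13, N5, O10, H8 and C8, form a ring of five atoms. The methyl hydrogens, those on C13, the one on N5 and the one on the imine nitrogen all stay where they are.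

Now the two drawings next to each other. Each reaction makes a new carbon-carbon bond. In the first reaction both new bonds join carbon to carbon and a ring results; in the second reaction one new bond joins carbon to carbon, the other joins oxygen to hydrogen, and an open chain results. The first reaction holds oxygen beside carbon and hydrogen, the second holds nitrogen as well, and formal charges appear in the second drawing alone.

For the pairing itself, in the second reaction a hydrogen is among the atoms whose bonds form or break, in the first reaction none is; both start from two molecules and end as one; the two are paired because their electronic barriers lie within 5.0 kcal/mol, their heavy atoms within three, they share no molecule and are not of one class.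

Each barrier is counted from the separated molecules; all stand at ωB97M-V/def2-TZVP on geometries from B3LYP-D3(BJ)/def2-SVP in the gas phase. Zero-point and thermal terms come from a frequency calculation at B3LYP-D3(BJ)/def2-SVP, at 298.15 K.

For the first reaction, in kcal/mol: 33.6 in electronic energy, 34.3 with zero-point energy, 33.4 as an enthalpy, 46.3 as a free energy (harmonic, 1 atm), 44.6 as a free energy (low modes after Grimme, 1 M).

The second reaction's barrier in kcal/mol: electronic energy 34.3; with zero-point energy 33.7; enthalpy 32.9; free energy (harmonic, 1 atm) 44.9; free energy (low modes after Grimme, 1 M) 43.4.

From 1 atm to 1 M both free-energy barriers fall by 1.9 kcal/mol at 298.15 K (RT ln 24.46): in each reaction two molecules become one saddle point. The low modes' treatment after Grimme moves the first reaction's barrier by +0.2 and the second's by +0.4 kcal/mol in the last step, apart from the standard state.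

In electronic energy the two barriers lie within 1.0 kcal/mol of each other; in free energy (low modes after Grimme, 1 M) the first reaction's is the higher by 1.2 kcal/mol. Zero-point energy changes the first reaction's barrier less the second's by +1.3, the step to enthalpy by -0.1, the step to free energy by +0.9 and the last step by -0.2 kcal/mol: +1.9 kcal/mol in all, from -0.7 kcal/mol in electronic energy to +1.2 kcal/mol in free energy (low modes after Grimme, 1 M); a plus raises the first reaction's barrier against the second's. No other step moves the gap as far as zero-point energy does; among pairs of this kind (a hydrogen at the changing bonds in one reaction alone; both from two molecules to one) chosen as this one is, computed alike, in which one step leads at all, it is that step in 57 of every 100. Zero-point energy shifts the second reaction's barrier by -0.6 and the first reaction's by +0.7 kcal/mol; the lower of the two steps is the second reaction's.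

In the second reaction's drawing, C8-H8 is the bond that breaks, and it sits on the imine carbon beside the methyl group.

As drawn, the first reaction starts with six bonds to hydrogen, the second with eight. Above 2,500 cm-1 the first reaction has six modes in the two separate molecules and six at the saddle point, the second eight and seven; in both the first count equals the number of bonds to hydrogen atoms; in the second reaction one bond to hydrogen breaks, C8-H8, and one such mode is missing at the saddle point; in the first reaction none breaks and none is missing. The modes above 2,500 cm-1 move the first reaction's barrier by +0.1 and the second's by -4.3 kcal/mol: the second reaction's part is the lower; all other modes together move the first's by +0.6 and the second's by +3.7 kcal/mol. As in 67 of 100 pairs of this kind, the reaction with a hydrogen among the atoms whose bonds form or break has the lower zero-point step; this share is counted over all pairs of the kind, and asks only which zero-point step is the lower. Stretches of bonds to hydrogen make up the modes above 2,500 cm-1; the second reaction's saddle point has one such stretch fewer than the two separate molecules, that of the bond to hydrogen that breaks, and that stretch's zero-point energy comes off the barrier; of the gap of 4.4 kcal/mol that the modes above 2,500 cm-1 put between the two zero-point steps, all other modes together close 3.1 kcal/mol again.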